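`CN1[CH2:6][C:9](c2ccc(F)cc2)=[C:5](C)[CH2:8]1`

The question: how high is the barrier of the step below, given that one and the same saddle point can be quoted as several different numbers?

H6 sits on C6 and H8 sits on C8. C6 and C8 are the two methylene carbons of the ring, and each is bonded to the ring nitrogen, which carries a methyl group. C6 is also bonded to C9, which bears the fluorophenyl group, and C8 is also bonded to C5, which bears a methyl group. C9 and C5 share the ring double bond. The step as drawn is `CN1[CH2:6][C:9](c2ccc(F)cc2)=[C:5](C)[CH2:8]1>>Cn1[cH:6][c:9](-c2ccc(F)cc2)[c:5](C)[cH:8]1.[H][H]`.

The step drawn here, read from left to right, is a loss of dihydrogen from a five-membered ring (a 1,4-elimination across the ring).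

Reading the two sides against each other, H6-H8 forms, H6-C6 breaks and C8-H8 breaks. In the ring, C6-C9 and C5-C8 gain double-bond character, and C9-C5 drops to a single bond. What is open can be put as three questions. How high does the saddle point stand? How far does that figure move from one kind of energy to the next? From which minimum is the count taken?

The level is ωB97M-V/def2-TZVP//B3LYP-D3(BJ)/def2-SVP in the gas phase and the energies are given in electronic energy, unless something else is named; a barrier is counted from the reactant at its lowest located minimum. For this step the calculation gives a 48.2 kcal/mol barrier in electronic energy above the reactant at its lowest located minimum at ωB97M-V/def2-TZVP//B3LYP-D3(BJ)/def2-SVP in the gas phase.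

The bare electronic energy is the start of a sequence of kinds of energy. Next in that sequence is a 43.6 kcal/mol barrier in electronic energy with zero-point energy above the reactant at its lowest located minimum at ωB97M-V/def2-TZVP//B3LYP-D3(BJ)/def2-SVP in the gas phase. Going from electronic energy to electronic energy with zero-point energy at B3LYP-D3(BJ)/def2-SVP in the gas phase lowers the barrier, counted from the reactant at its lowest located minimum, by 4.6 kcal/mol. The enthalpy comes after it, as a 43.2 kcal/mol barrier in enthalpy above the reactant at its lowest located minimum at ωB97M-V/def2-TZVP//B3LYP-D3(BJ)/def2-SVP in the gas phase. The free energy then enters as a 44.1 kcal/mol barrier in free energy (harmonic, 1 atm) above the reactant at its lowest located minimum at ωB97M-V/def2-TZVP//B3LYP-D3(BJ)/def2-SVP in the gas phase. A separate treatment of the low modes brings a 44.0 kcal/mol barrier in free energy (low modes after Grimme, 1 atm) above the reactant at its lowest located minimum at ωB97M-V/def2-TZVP//B3LYP-D3(BJ)/def2-SVP in the gas phase. Going from electronic energy to free energy (low modes after Grimme, 1 atm) at B3LYP-D3(BJ)/def2-SVP in the gas phase lowers the barrier, counted from the reactant at its lowest located minimum, by 4.2 kcal/mol.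

One choice remains within the free energy. The standard state of a free energy for a dissolved species is the fixed concentration at which every species is taken to be present. On that footing the harmonic treatment brings a 44.1 kcal/mol barrier in free energy (harmonic, 1 M) above the reactant at its lowest located minimum at ωB97M-V/def2-TZVP//B3LYP-D3(BJ)/def2-SVP in the gas phase. The treatment of the low modes on the same footing brings a 44.0 kcal/mol barrier in free energy (low modes after Grimme, 1 M) above the reactant at its lowest located minimum at ωB97M-V/def2-TZVP//B3LYP-D3(BJ)/def2-SVP in the gas phase.

From where is the barrier counted? The minimum at the reactant end of the path is a starting point of its own, and the step has a 48.2 kcal/mol barrier in electronic energy above the minimum at the reactant end of the path at ωB97M-V/def2-TZVP//B3LYP-D3(BJ)/def2-SVP in the gas phase.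

Where does the step lead, once the ring has lost H6 and H8 as dihydrogen?

The path carries a 4.6 kcal/mol reaction energy in electronic energy between the minima at the two ends of the path at B3LYP-D3(BJ)/def2-SVP in the gas phase.

The step ends with a 6.4 kcal/mol reaction energy in electronic energy between the minima at the two ends of the path at ωB97M-V/def2-TZVP//B3LYP-D3(BJ)/def2-SVP in the gas phase.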